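In `COB(OC)[C:11]1=[CH:1][C@H:2]2[O:8][C:4](=O)[C@:3]1(C(F)(F)F)[CH:5]=[CH:10]2>>O=[C:4]=[O:8].COB(OC)[c:11]1[c:3](C(F)(F)F)[cH:5][cH:10][cH:2][cH:1]1`, two bonds break, C3-C4 and C2-O8, and no bond forms between atoms that were apart. The reactant holds a ring of six carbon atoms with two carbon-carbon double bonds. Going round it from C2, the atoms are C1, C11, C3, C5 and C10; C1 is double-bonded to C11, and C5 to C10. A lactone link joins C2 to C3 through O8 and the carbonyl carbon C4. C2 carries a hydrogen, while C3 carries a trifluoromethyl group and no hydrogen. C11, the alkene carbon next to C3, carries a dimethoxyboryl group, and C1, the alkene carbon next to C2, carries a hydrogen. C5 and C10 carry one hydrogen each. The lactone link departs as carbon dioxide: O8-C4 rises to a double bond, and C4 now bears two doubly bound oxygen atoms. The other product is the dimethyl ester of an arylboronic acid. C3-C5, C3-C11, C10-C2 and C2-C1 gain double-bond character, and the carbon ring is now a benzene ring, in which C2 and C3 each have three neighbours.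
We have computed 30 reactions of this reaction's class ourselves and counted them into a card (a summary in numbers, counted over reactions of one class); as drawn, each of them is a retro-Diels-Alder loss of carbon dioxide from the bicyclic adduct of a 2-pyrone and an alkyne; these reactions all start from the adduct of a 2-pyrone with one group at position 3, and a terminal alkyne; in all they have 16 to 22 non-hydrogen atoms. The level is ωB97M-V/def2-TZVP//B3LYP-D3(BJ)/def2-SVP in the gas phase, the energies are electronic, and a barrier counts from the minimum at the reactant end of the path. With 18.9 kcal/mol as their median, eight of ten of the card's barriers fall between 17.3 kcal/mol and 20.0 kcal/mol. For a member left out, the estimate by the others' median lies 0.7 kcal/mol from its calculated barrier on the mean; it comes within two kcal/mol for 97% of the members. Left out in its turn, this reaction is given 18.9 kcal/mol. This reaction's calculated barrier is 18.8 kcal/mol. Held against the range that eight in ten of the card's barriers fill, this barrier lies inside it. The estimate is 0.1 kcal/mol too high; this miss is smaller than the card's mean error, 0.7 kcal/mol. At the saddle point, eight of ten of the card's reactions show C3-C4 at 1.76 Å to 1.84 Å; estimate 1.79 Å, calculation 1.77 Å; eight of ten of the card's reactions show C2-O8 at 1.86 Å to 1.92 Å; estimate 1.90 Å, calculation 1.92 Å.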